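Reacting atoms and what sits on them, straight from the drawing: `N[C:1](N)=[N:7]O.C[C:2](=O)[NH2:3]>>C[C:2](=O)[N:7](O)[C:1](N)(N)[NH2:3]`. The bonds that change in this step: two carbon-nitrogen bonds form, a carbon-nitrogen bond breaks and a carbon-nitrogen double bond becomes a single bond; the members of its class, steps that start from two molecules, drawn from a public data set and recomputed here, share this pattern. In the steps of one class the same bonds change and the same ones share an atom; the members have at most 10 non-hydrogen atoms.

Note to self, read the labels with care here. The first molecule is hydroxyguanidine: C1 bears two amino groups and is double-bonded to N7, and N7 bears a hydroxyl group. The second is acetamide: C2 is the carbonyl carbon, with a methyl group and the carbonyl oxygen on it, and its third neighbour is the amide nitrogen N3, which carries two hydrogens. C1 and C2 are the two carbons that take part, N3 and N7 the two nitrogens, and the drawing shows no formal charge on any of them. On the amide side, C2-N3 breaks and N3-C1 forms. On the other side, C2-N7 forms and C1-N7 drops to a single bond, all in the same step. The acetyl unit changes partner from N3 to N7. At the saddle point the reacting atoms C1, N7, C2 and N3 form a ring of four atoms. What is new in the product: C1 now bears four nitrogens, three of them amino groups, and N7 bears the acetyl group as well as its hydroxyl group and C1.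

In this class two molecules meet at the saddle point; its barriers here are measured from the separated molecules, at B3LYP-D3(BJ)/def2-SVP, on that level's own geometries and harmonic frequencies, each gas ideal at 1 atm, 298.15 K. The Gibbs free energy of activation is the electronic barrier plus the changes in zero-point energy and thermal enthalpy, plus the entropy term, which is minus the temperature times the change in entropy. This step's barrier: 42.7 kcal/mol in electronic energy, 58.8 kcal/mol in free energy; the correction is +16.1 kcal/mol. At the saddle point the two partners travel and tumble as one body; the free motion that is lost shows in the entropy term, +16.4 kcal/mol by itself. Four in five of 102 counted steps of the class show a correction from +12.0 kcal/mol to +15.1 kcal/mol, median +13.9 kcal/mol; this step's correction lies over that range. Adding 13.9 kcal/mol to the electronic barrier of each of these steps gave the one in free energy to within 1.9 kcal/mol in at least four cases in five: the margin to keep. This step's own sum, 56.6 kcal/mol, misses the computed 58.8 kcal/mol by 2.2 kcal/mol: outside the margin.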